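`O[NH:6][C:1](=[CH2:5])[CH:3]=[CH2:2]`

What has to be made and broken at N6-C2 and at C3-C2 in this step? The reaction as drawn is `O[NH:6][C:1](=[CH2:5])[CH:3]=[CH2:2]>>O[N@H+:6]1[CH2:2][CH-:3][C:1]1=[CH2:5]`. In this step a carbon-nitrogen bond forms and a carbon-carbon double bond becomes a single bond; the steps of its class, steps that start from one molecule, taken from a public data set and computed anew, all share this pattern of bonds between the same elements. Membership goes by the changing bonds and by which of them share an atom, not by what else the molecule bears; the largest member has 10 non-hydrogen atoms.

What is the starting molecule? It is an open-chain diene: the terminal methylene carbon C2 is double-bonded to C3, C3 is joined by a single bond to C1, and C1 is double-bonded to the terminal methylene carbon C5.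

What sits at the reacting atoms? C1 carries the nitrogen N6 as its substituent. N6 is neutral and bears one hydrogen and a hydroxyl group. C3 bears one hydrogen, and C2 bears two.

Which bonds change in the drawing? N6-C2 is the new bond, and it joins the nitrogen to the terminal carbon C2. C3-C2 drops to a single bond. No bond breaks as drawn.

What is new in the product? It has a four-membered ring of N6, C2, C3 and C1. N6 now bears a formal positive charge beside its hydroxyl group and its hydrogen, and C3 bears a formal negative charge beside its one hydrogen. C2 is now a methylene carbon of the ring. N6 and C3 share no bond; C2 and C1 link them.

Both barriers are electronic energies in the gas phase, counted from the minimum at the reactant end of the path, on geometries from B3LYP-D3(BJ)/def2-SVP.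

66.7 kcal/mol at M06-2X/def2-TZVP, 65.5 kcal/mol at ωB97M-V/def2-TZVP: this step's barrier moves by -1.2 kcal/mol between the two.

Over 96 steps of the class, computed alike, that change has a median of -1.2 kcal/mol; its middle eight tenths run from -2.0 kcal/mol to 0.0 kcal/mol: this step lies inside that span.

For a next step computed alike expect the barrier at ωB97M-V/def2-TZVP within 1.2 kcal/mol of its barrier at M06-2X/def2-TZVP plus the class's median: the sum lay that near in eight of ten or more of the steps counted.

With nothing added this step's barriers at M06-2X/def2-TZVP and at ωB97M-V/def2-TZVP lie 1.2 kcal/mol apart; the class's median added gives a sum of 65.5 kcal/mol, 0.0 kcal/mol away: within the allowance.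

This step belongs to the 96 steps counted.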